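`Cl[c:3]1o[cH:9][cH:2][cH:7]1.O=C[C:5](Cl)=[CH2:8]`

Start with the ring of atoms in which the bonds change: C3, C7, C2 and C9 of one molecule, C8 and C5 of the other. At the saddle point these six reacting atoms form a ring, and its shape is exo, with the aldehyde partner s-cis.

Who brings what? The furan `Cl[c:3]1o[cH:9][cH:2][cH:7]1` carries a chlorine on C3 and a hydrogen on C9, and its ring oxygen joins these two carbons. The alkene `O=C[C:5](Cl)=[CH2:8]` carries a chlorine and the aldehyde group on C5, while C8 is a plain methylene end. Now read the product, `O=C[C@:5]1(Cl)[C@:3]2(Cl)O[C@@H:9]([CH:2]=[CH:7]2)[CH2:8]1`. C3-C5 forms and C9-C8 forms. C3-C7 drops to a single bond, C2-C9 drops to a single bond, and C5-C8 drops to a single bond. C7-C2 rises to a double bond. The oxygen stays where it was, as a bridge between C3 and C9, and both chlorines end up on neighbouring carbons, C3 and C5.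

You want a barrier for this step, and a barrier is always a barrier at some level. So you need a convention: barriers are counted from the separated molecules; unless something else is named they are given in electronic energy, in the gas phase, at B3LYP-D3(BJ)/def2-SVP. The saddle point and the minima on both sides were optimised at that level, and every other level is a single point on those structures.

What is open, then? How does the barrier differ when you keep the method and take another basis set? How does it differ when you take another method with its own basis set?

Take the basis set question to begin with: in electronic energy in the gas phase, the change from B3LYP-D3(BJ)/def2-SVP to B3LYP-D3(BJ)/def2-TZVP//B3LYP-D3(BJ)/def2-SVP raises the barrier, counted from the separated molecules, by 3.4 kcal/mol. Then the other method: in electronic energy in the gas phase, the change from B3LYP-D3(BJ)/def2-SVP to M06-2X/6-31G(d)//B3LYP-D3(BJ)/def2-SVP raises the barrier, counted from the separated molecules, by 3.8 kcal/mol.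

How high is the barrier itself at each level? In the same order of levels, keeping the structures of the saddle point and of the minima on both sides as B3LYP-D3(BJ)/def2-SVP gave them, the barrier in electronic energy above the separated molecules in the gas phase is 10.9 kcal/mol at B3LYP-D3(BJ)/def2-SVP, 14.3 kcal/mol at B3LYP-D3(BJ)/def2-TZVP and 14.7 kcal/mol at M06-2X/6-31G(d).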